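Bonds to make in `CO/[CH:4]=[CH:5]/[CH:9]=[CH2:7].O=C[C:1](F)=[CH2:6]>>CO[C@H:4]1[CH:5]=[CH:9][CH2:7][C@:1](F)(C=O)[CH2:6]1`: C7-C1 and C4-C6, both new. In the same step C1-C6, C5-C4 and C7-C9 drop to single bonds, and C9-C5 rises to a double bond. C7-C1 and C4-C6 close a ring of six atoms, with the methoxy group on C4 and both the fluorine and the formyl group on C1.

As drawn, from left to right, this step is a Diels-Alder reaction.

The saddle point is exo, with formyl as the reference group, and s-cis at the carbonyl group on C1. Things to pin down for later: how high is this saddle point, and which number deserves the name "the barrier"? How far does the value move with the kind of energy, and how far with the place where the count starts?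

The setting, unless another is named: electronic energy, ωB97M-V/def2-TZVP//B3LYP-D3(BJ)/def2-SVP, the gas phase, with a barrier measured from the separated molecules.

Bare electronic energy comes first, and for this saddle point the calculation gives an 18.8 kcal/mol barrier at ωB97M-V/def2-TZVP//B3LYP-D3(BJ)/def2-SVP in the gas phase, in electronic energy, above the separated molecules. Next on my list is a 20.4 kcal/mol barrier at ωB97M-V/def2-TZVP//B3LYP-D3(BJ)/def2-SVP in the gas phase, in electronic energy with zero-point energy, above the separated molecules. Enthalpy brings a 19.5 kcal/mol barrier at ωB97M-V/def2-TZVP//B3LYP-D3(BJ)/def2-SVP in the gas phase, in enthalpy, above the separated molecules. Now the free energy, where I need to keep the variants apart: the plain version comes to a 33.7 kcal/mol barrier at ωB97M-V/def2-TZVP//B3LYP-D3(BJ)/def2-SVP in the gas phase, in free energy (harmonic, 1 atm), above the separated molecules.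

Note on the low modes: the treatment after Grimme puts each vibration's entropy between that of a harmonic oscillator and that of a free rotor, closer to the rotor the softer the vibration, and it leaves zero-point energy and enthalpy harmonic. With that treatment the saddle point stands at a 34.1 kcal/mol barrier at ωB97M-V/def2-TZVP//B3LYP-D3(BJ)/def2-SVP in the gas phase, in free energy (low modes after Grimme, 1 atm), above the separated molecules.

The standard state is the last switch. The harmonic treatment then gives a 31.8 kcal/mol barrier at ωB97M-V/def2-TZVP//B3LYP-D3(BJ)/def2-SVP in the gas phase, in free energy (harmonic, 1 M), above the separated molecules. The Grimme treatment gives a 32.2 kcal/mol barrier at ωB97M-V/def2-TZVP//B3LYP-D3(BJ)/def2-SVP in the gas phase, in free energy (low modes after Grimme, 1 M), above the separated molecules.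

All of these count from the separated molecules. What happens with the complex of the two partners as the zero? In electronic energy that count gives a 20.7 kcal/mol barrier at ωB97M-V/def2-TZVP//B3LYP-D3(BJ)/def2-SVP in the gas phase, in electronic energy, above the complex of the two partners. In free energy the same zero gives a 24.4 kcal/mol barrier at ωB97M-V/def2-TZVP//B3LYP-D3(BJ)/def2-SVP in the gas phase, in free energy (harmonic, 1 atm), above the complex of the two partners. The Grimme treatment gives a 23.2 kcal/mol barrier at ωB97M-V/def2-TZVP//B3LYP-D3(BJ)/def2-SVP in the gas phase, in free energy (low modes after Grimme, 1 atm), above the complex of the two partners.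

How far apart do the two zeros lie? Counted from the complex of the two partners the barrier in electronic energy at B3LYP-D3(BJ)/def2-SVP in the gas phase is 3.8 kcal/mol higher than counted from the separated molecules. One caution: in a basis of this size each partner borrows the other's basis functions once the two are close, which lowers the complex and the transition state by a few kcal/mol against the separated molecules (basis-set superposition).

Now to where the step leads. The path has a -35.5 kcal/mol reaction energy at B3LYP-D3(BJ)/def2-SVP in the gas phase, in electronic energy, between the minima at the two ends of the path. The step also has a -40.1 kcal/mol reaction energy at ωB97M-V/def2-TZVP//B3LYP-D3(BJ)/def2-SVP in the gas phase, in electronic energy, between the minima at the two ends of the path.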